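Two carbons carry a methyl group each in `C[C:1](=O)[O:4]/[C:5](C)=[N:3]/c1cccc(F)c1>>C[C:1](=O)[N:3](c1cccc(F)c1)[C:5](C)=[O:4]`: C1, the carbonyl carbon of an acetyl group, and C5, the carbon of a carbon-nitrogen double bond. The step drawn here, read from left to right, is a Mumm rearrangement.

Start on the left. The reactant is one neutral molecule, and O4 is the oxygen that links the two carbon centres: it holds C1 on one side and C5 on the other, by single bonds. C1 carries its methyl group and a carbonyl oxygen; that oxygen has no label, as none of the bonds that change touches it. C5 carries its methyl group, O4 and the double bond to N3. N3 carries C5 and an aryl ring, a benzene ring with a fluorine in the meta position relative to N3. There is no hydrogen on N3. None of the ring atoms is labelled, and the ring is the one ring in the molecule on either side of the arrow.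

Reactant and product are isomers: nothing leaves and nothing is added. Four bonds change, all between labelled atoms. The new bond N3-C1 forms and O4-C1 breaks, and the acetyl group passes from oxygen to nitrogen. C5-O4 rises to a double bond, and C5-N3 drops to a single bond.

The product is an imide: N3 now bears C1, C5 and the aryl ring, and O4 is now the carbonyl oxygen of C5.

Barriers from the reactant at its lowest located minimum, in electronic energy, in the gas phase, on geometries optimised at B3LYP-D3(BJ)/def2-SVP. -0.9 kcal/mol: by so much this step's barrier moves from B3LYP/def2-SVP, 18.7 kcal/mol, to B3LYP-D3(BJ)/def2-SVP, 17.8 kcal/mol. The class's own record, 51 steps computed alike: a median move of -0.9 kcal/mol, eight of ten from -1.8 kcal/mol to +0.3 kcal/mol: this step lies inside that span. For a next step of this class computed alike: add the class's median to the barrier at B3LYP/def2-SVP and allow for 1.2 kcal/mol: in eight of ten or more of these steps the sum lay that near the barrier at B3LYP-D3(BJ)/def2-SVP. For this step the sum is 17.8 kcal/mol and the barrier at B3LYP-D3(BJ)/def2-SVP 17.8 kcal/mol: 0.0 kcal/mol apart, within the allowance; with nothing added the two barriers lie 0.9 kcal/mol apart; this step is one of the 51 steps counted.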